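`C#CC[C:4](=C)[CH:9](C)[OH:5]`

C9 in `C#CC[C:4](=C)[CH:9](C)[OH:5]` is a secondary alcohol carbon: it carries a methyl group, the hydroxyl oxygen O5 and the hydrogen H9, and its fourth bond goes to C4. C4 is an alkene carbon with a methylene end on its double bond, and its other substituent is a methylene group that leads to a terminal alkyne. The reaction as drawn is `C#CC[C:4](=C)[CH:9](C)[OH:5]>>[H]/[O+:5]=[C-:9]/C.C#CC[CH:4]=C`. What changes in this step is this: a carbon-hydrogen bond forms, a carbon-carbon bond breaks, a carbon-hydrogen bond breaks and a carbon-oxygen single bond becomes a double bond; the class of this step holds steps that start from one molecule, taken from two public data sets and computed anew, that share one pattern of such changes with it. The sorting looks at the changing bonds and at which of them share an atom, at nothing beyond in the molecule; the members hold up to 10 non-hydrogen atoms. In this molecule the hydrogen in play is H9, which passes from C9 to C4: the C9-H9 bond breaks and the C4-H9 bond forms. The C9-C4 bond breaks in the same step, and the one molecule comes apart into two. C9-O5 rises to a double bond. At the saddle point C4, C9 and H9 form a ring of three atoms, and O5 lies outside it. One product is `C#CC[CH:4]=C`, where C4 now bears the former H9 in the place that C9 held. The other is `[H]/[O+:5]=[C-:9]/C`, a fragment of two carbons: C9 bears the methyl group, the double bond to O5 and a formal negative charge, and O5 bears its hydrogen and a formal positive charge. B3LYP-D3(BJ)/def2-SVP, gas phase, for energies, geometries and harmonic frequencies alike; in this class one molecule passes through the saddle point, and both barriers count from the minimum at the reactant end of the path. Zero-point energy is what a molecule's vibrations keep at absolute zero; a barrier takes in its change from starting point to saddle point. -4.8 kcal/mol: that is the correction of this step, whose barrier is 81.6 kcal/mol in electronic energy and 76.8 kcal/mol with zero-point energy. 199 of this class's steps give a median correction of -4.3 kcal/mol; their middle four fifths span -5.3 kcal/mol to -3.2 kcal/mol; the step told here lies inside that range. A margin of 1.1 kcal/mol around the electronic barrier less 4.3 kcal/mol took in at least four in five of these steps: keep it for a further step. The rule's answer for this step is 77.3 kcal/mol, the calculated barrier 76.8 kcal/mol; they part by 0.5 kcal/mol: inside the margin.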